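Look at the starting molecule, `C1COC(/[CH:4]=[CH:9]/[O:1][CH2:5][CH:2]=[CH2:3])O1`, and read the groups around the reacting atoms. You see an oxygen, O1, with a vinyl carbon on one side and an allyl group on the other. The vinyl carbon is C9, doubly bonded to C4, and C4 carries a five-membered ring with two oxygens in it. On the allyl side O1 is bonded to the methylene carbon C5, then comes C2, then the terminal methylene carbon C3.

Now look at the product, `C1COC([C@@H:4]([CH2:3][CH:2]=[CH2:5])[CH:9]=[O:1])O1`. What has changed? C4-C3 forms, and O1-C5 breaks. C9-O1 rises to a double bond, which gives the aldehyde group, and C5-C2 rises to a double bond as well. C4-C9 drops to a single bond, and C2-C3 drops to a single bond. The ring with the two oxygens stays on C4 as drawn, and C4 becomes a stereocentre.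

What shape does the saddle point take? In the optimised structure the reacting atoms form a ring of six atoms, a boat. That geometry, and the minima on both sides, were found at B3LYP-D3(BJ)/def2-SVP in the gas phase; every other level named below is a single point on those geometries.

Here are the questions for you. How high is the barrier at the geometry's own level? What does each other level do to that number? Before any energy, one convention: energies are given in electronic energy at B3LYP-D3(BJ)/def2-SVP in the gas phase, unless something else is named, and a barrier is counted from the reactant at its lowest located minimum.

Take the shifts one level after another, starting with the levels whose names stand closest to the geometry's own. For the one without the dispersion term in its name, in electronic energy in the gas phase, the change from B3LYP-D3(BJ)/def2-SVP to B3LYP/6-31G(d)//B3LYP-D3(BJ)/def2-SVP raises the barrier, counted from the reactant at its lowest located minimum, by 1.8 kcal/mol. Keeping the name and changing only the basis set, in electronic energy in the gas phase, the change from B3LYP-D3(BJ)/def2-SVP to B3LYP-D3(BJ)/def2-TZVP//B3LYP-D3(BJ)/def2-SVP lowers the barrier, counted from the reactant at its lowest located minimum, by 1.4 kcal/mol. Next, in electronic energy in the gas phase, the change from B3LYP-D3(BJ)/def2-SVP to M06-2X/6-311+G(d,p)//B3LYP-D3(BJ)/def2-SVP raises the barrier, counted from the reactant at its lowest located minimum, by 6.7 kcal/mol. Then come the two levels whose names begin with omega. In electronic energy in the gas phase, the change from B3LYP-D3(BJ)/def2-SVP to ωB97M-V/def2-TZVP//B3LYP-D3(BJ)/def2-SVP raises the barrier, counted from the reactant at its lowest located minimum, by 5.9 kcal/mol. In electronic energy in the gas phase, the change from B3LYP-D3(BJ)/def2-SVP to ωB97X-D/def2-SVP//B3LYP-D3(BJ)/def2-SVP raises the barrier, counted from the reactant at its lowest located minimum, by 7.4 kcal/mol.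

And the barriers themselves, in the same order? For this boat saddle point, the barrier in electronic energy above the reactant at its lowest located minimum in the gas phase, always with the saddle point and the minima on both sides as optimised at B3LYP-D3(BJ)/def2-SVP, comes to 30.3 kcal/mol at B3LYP-D3(BJ)/def2-SVP, 32.1 kcal/mol at B3LYP/6-31G(d), 28.9 kcal/mol at B3LYP-D3(BJ)/def2-TZVP, 37.0 kcal/mol at M06-2X/6-311+G(d,p), 36.2 kcal/mol at ωB97M-V/def2-TZVP and 37.7 kcal/mol at ωB97X-D/def2-SVP.

What about the energy of the step as a whole? Start again with the geometry's own level, where the calculation finds a reaction energy in electronic energy between the separate, relaxed molecules of the two sides at B3LYP-D3(BJ)/def2-SVP in the gas phase that comes to -16.7 kcal/mol. The next two levels yield a reaction energy in electronic energy between the separate, relaxed molecules of the two sides at B3LYP/6-31G(d)//B3LYP-D3(BJ)/def2-SVP in the gas phase that comes to -14.9 kcal/mol and a reaction energy in electronic energy between the separate, relaxed molecules of the two sides at B3LYP-D3(BJ)/def2-TZVP//B3LYP-D3(BJ)/def2-SVP in the gas phase that comes to -15.7 kcal/mol. After that you have a reaction energy in electronic energy between the separate, relaxed molecules of the two sides at M06-2X/6-311+G(d,p)//B3LYP-D3(BJ)/def2-SVP in the gas phase that comes to -16.2 kcal/mol. The two remaining levels come out with a reaction energy in electronic energy between the separate, relaxed molecules of the two sides at ωB97M-V/def2-TZVP//B3LYP-D3(BJ)/def2-SVP in the gas phase that comes to -17.2 kcal/mol and a reaction energy in electronic energy between the separate, relaxed molecules of the two sides at ωB97X-D/def2-SVP//B3LYP-D3(BJ)/def2-SVP in the gas phase that comes to -18.4 kcal/mol.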